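Which ring of atoms do the bonds change in when `N[CH:7]([N:6]=O)[CH2:1][CH3:3]>>N[CH:7]=[CH2:1].O=[N:6][CH3:3]` runs, and how far is the barrier of such a step corrected?

This step is classed by the bonds that change in it: a carbon-nitrogen bond forms, a carbon-carbon bond breaks, a carbon-nitrogen bond breaks and a carbon-carbon single bond becomes a double bond; the other members are steps that start from one molecule, taken from two public data sets and computed anew, that share this pattern.

Membership goes by the changing bonds and by which of them share an atom, not by what else the molecule bears; the largest member has 10 non-hydrogen atoms.

The ring belongs to the saddle point: there the reacting atoms C1, C3, N6 and C7 form a ring of four atoms. Now take the reactant as drawn. It is one molecule with six non-hydrogen atoms, built on an open chain of three carbons. C3 is the methyl end of that chain and bears three hydrogens. C1 is the methylene group next to it and bears two hydrogens. C7 stands at the other end and carries four substituents: C1, one hydrogen, an amino group and a nitroso group, which is attached through its nitrogen N6. N6 is doubly bonded to its oxygen.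

Two bonds of the chain's framework break in the step: C1-C3 and C7-N6. The one molecule becomes two. C3-N6 forms, and the nitrogen N6 now bears the methyl group C3 and its oxygen, in nitrosomethane. C7-C1 rises to a double bond in aminoethene, where C7 now bears the amino group and one hydrogen, and C1 is a methylene end.

In this class one molecule passes through the saddle point; level, geometries and harmonic frequencies: B3LYP-D3(BJ)/def2-SVP; an ideal gas, 298.15 K, 1 atm; barriers count from the minimum at the reactant end of the path.

From electronic to Gibbs free energy a barrier adds three changes: zero-point energy, thermal enthalpy, and entropy times minus the temperature.

In electronic energy the barrier is 67.1 kcal/mol, in free energy 64.9 kcal/mol: this step's correction comes to -2.2 kcal/mol.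

387 steps of the class are counted: their median correction is -1.9 kcal/mol, and four of five run from -3.4 kcal/mol to -0.8 kcal/mol; this step's correction lies inside that range.

With 1.9 kcal/mol taken off, the electronic barrier met the barrier in free energy within 1.5 kcal/mol in at least four of five counted steps; the same serves for a further step of the class.

Here: 67.1 kcal/mol less 1.9 kcal/mol leaves 65.2 kcal/mol, against 64.9 kcal/mol computed: 0.3 kcal/mol apart, inside the margin.

How often such an estimate holds was counted on some computed cases of the class; for further cases it may hold less often.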